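`c1ccc([N+:9](=[CH2:2])[O-:8])cc1.c1cncc([C:6]#[CH:7])c1`

Take the ring of five atoms in which the bonds change, and count them with me: C2, N9, O8, C6 and C7. You have three of them in one molecule and two in the other. You can find them in the reaction as drawn, with the reacting atoms labelled: `c1ccc([N+:9](=[CH2:2])[O-:8])cc1.c1cncc([C:6]#[CH:7])c1>>c1ccc([N:9]2[CH2:2][CH:7]=[C:6](c3cccnc3)[O:8]2)cc1`. As drawn, from left to right, this step is a 1,3-dipolar cycloaddition of a nitrone to an alkyne.

Read the left-hand side with care. In the nitrone, N9 carries the phenyl ring and a formal positive charge. It is joined to O8, which has a formal negative charge, and by a double bond to C2, a methylene end. In the alkyne, C6 and C7 share a triple bond; C6 carries the pyridine ring and C7 carries a hydrogen.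

Now read the right-hand side. Two bonds form. C2-C7 is a new bond between the methylene end and the hydrogen-bearing carbon of the alkyne, and O8-C6 is a new bond between the oxygen and the carbon that carries the pyridine ring. C2-N9 drops to a single bond, and C6 and C7 are drawn with a double bond. The drawn product holds a five-membered ring, with N9 still bearing the phenyl ring and C6 still bearing the pyridine ring.

Two conventions come in at this point. Unless something else is named, an energy here is an electronic energy at B3LYP-D3(BJ)/def2-SVP in the gas phase and a barrier is counted from the complex of the two partners. By bond order is meant the Wiberg bond order in the IAO basis, by charge the IAO charge.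

Put your finger on C2 and C7, and on O8 and C6: 1% of the way along the stretch of the path in which the bonds change, the electronic energy at B3LYP-D3(BJ)/def2-SVP in the gas phase lies 6.2 kcal/mol above the complex of the two partners; C2-C7 measures 2.69 Å (bond order 0.06), O8-C6 measures 2.61 Å (0.05).

How high is the barrier on this path? The calculation finds a barrier of 12.3 kcal/mol at B3LYP-D3(BJ)/def2-SVP in the gas phase, in electronic energy, above the complex of the two partners. Beside it stands a barrier of 15.3 kcal/mol at ωB97M-V/def2-TZVP//B3LYP-D3(BJ)/def2-SVP in the gas phase, in electronic energy, above the complex of the two partners.

Where does the transition state lie on the way? 36% of the stretch of the path in which the bonds change lies before the transition state. And how far have the forming bonds come there? At the transition state the two forming bonds stand, on average, at 28% of their change in bond order; under 40% counts as early and over 60% as late, so it is early; the per cent of the stretch measures something else, the place on the way.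

Now read C2-C7 and O8-C6 at that place on the path: 36% of the way along the stretch of the path in which the bonds change, the electronic energy at B3LYP-D3(BJ)/def2-SVP in the gas phase lies 12.3 kcal/mol above the complex of the two partners; C2-C7 measures 2.17 Å (bond order 0.35), O8-C6 measures 2.29 Å (0.22).

The point at 36% of that stretch is not the path's end: its energy stands 58.6 kcal/mol above the minimum at the product end of the path. The calculation gives a -46.3 kcal/mol reaction energy at B3LYP-D3(BJ)/def2-SVP in the gas phase, in electronic energy, between the minima at the two ends of the path.

Do C2-C7 and O8-C6 change together or one after the other? Along the path C2-C7 changes before O8-C6. C2-C7 has made half of its change by 45% of the stretch of the path in which the bonds change, and O8-C6 has made half of its change by 63% of that stretch.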